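Exam question: follow the step `C[C:2]#[N+:3][CH2-:7].COC[CH:8]=[C:9](C)C>>COC[C@H:8]1[C:2](C)=[N:3][CH2:7][C:9]1(C)C` from the drawn structures along its path, and state where the transition state lies and how high the barrier is.

In `[CH2-:7][N+:3]#[C:2]C`, C2 carries a methyl group and is joined by a triple bond to N3, which bears the formal positive charge. N3 is joined in turn to C7, a methylene end that bears the formal negative charge. C7 carries two hydrogens on both sides of the reaction. In `COC[CH:8]=[C:9](C)C`, C8 and C9 share the double bond. C8 carries one hydrogen and a methoxymethyl group, and C9 carries two methyl groups. The drawing joins C2 to C8 and C7 to C9, so the carbon with the methyl group meets the carbon with the methoxymethyl group, and the methylene end meets the carbon with the two methyl groups. Bonds C2-C8 and C7-C9 form, and C8-C9 drops to a single bond. Both new bonds join carbon to carbon. No atom leaves either partner.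

The product as drawn holds a five-membered ring. Its ring atoms are four carbons and one nitrogen. In that ring, N3 is joined to C2 by a double bond and to C7 by a single bond. Outside the ring stand the methyl group on C2, the methoxymethyl group on C8 and the two methyl groups on C9.

As drawn, from left to right, this step is a 1,3-dipolar cycloaddition of a nitrile ylide to an alkene.

Now the path. The setting, unless another is named: electronic energy, B3LYP-D3(BJ)/def2-SVP, the gas phase, with a barrier measured from the complex of the two partners. The bond orders are of Wiberg's kind, in the IAO basis and the charges are IAO charges.

The pairs to watch are C2 with C8 and C7 with C9, the atoms that the drawing joins. In the calculation, the point at 26% of the stretch of the path in which the bonds change has an electronic energy at B3LYP-D3(BJ)/def2-SVP in the gas phase of 11.6 kcal/mol above the complex of the two partners, with 2.52 Å for C2-C8 (bond order 0.14), 2.65 Å for C7-C9 (0.14).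

Where does the transition state lie? 36% of the stretch of the path in which the bonds change lies before the transition state.

How high is the barrier there? The calculation gives a 12.3 kcal/mol barrier in electronic energy above the complex of the two partners at B3LYP-D3(BJ)/def2-SVP in the gas phase, and a 13.9 kcal/mol barrier in electronic energy above the complex of the two partners at ωB97M-V/def2-TZVP//B3LYP-D3(BJ)/def2-SVP in the gas phase.

How far have the two new bonds come at the transition state? The two forming bonds have made 23% of their change in bond order at the transition state, on average: by that measure (under 40% early, over 60% late) it is early; where it lies on the way, in per cent of the stretch, is another measure.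

The path has a single stage.

Beyond the transition state, C2 with C8 and C7 with C9 are the atoms to look at. The point at 76% of the stretch of the path in which the bonds change has an electronic energy at B3LYP-D3(BJ)/def2-SVP in the gas phase of 15.1 kcal/mol below the complex of the two partners, with 1.99 Å for C2-C8 (bond order 0.75), 1.96 Å for C7-C9 (0.77).

From the point at 76% of that stretch the energy has 47.2 kcal/mol yet to fall to the minimum at the product end of the path. The calculation gives a reaction energy of -62.3 kcal/mol in electronic energy between the minima at the two ends of the path at B3LYP-D3(BJ)/def2-SVP in the gas phase. On the same geometries the more reliable ωB97M-V/def2-TZVP gives this step a reaction energy of -71.5 kcal/mol.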